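One bond has to be made and two have to be broken in this step, and the labels on the reaction name them: `CS[C:2](=[S:8])[O:6][C@@H:9](C)[CH2:7]C#N>>CS[C:2]([SH:8])=[O:6].C/[CH:9]=[CH:7]\C#N`. As drawn, from left to right, this step is a Chugaev elimination. The bond to make is H7-S8; the bonds to break are H7-C7 and C9-O6.

The reactant `CS[C:2](=[S:8])[O:6][C@@H:9](C)[CH2:7]C#N` is a xanthate. C2 carries a methylthio group, a double bond to S8 and a single bond to O6. O6 links this group to C9, a stereocentre that bears a methyl group, one hydrogen and C7. C7 is a methylene carbon: it carries H7, a second hydrogen and the cyano group. Read along the drawn bonds, S8, C2, O6, C9, C7 and H7 make an unbroken chain, with S8 at one end and H7 at the other. The two ends of that chain are the atoms of the new bond.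

H7 passes from C7 to S8, and O6 parts from C9 while staying on C2. At the saddle point the reacting atoms H7, S8, C2, O6, C9 and C7 form a ring of six atoms. C7-C9 rises to a double bond, which gives the alkene `C/[CH:9]=[CH:7]\C#N`: C9 is left with the methyl group and one hydrogen, and C7 with the cyano group and one hydrogen. O6-C2 rises to a double bond and C2-S8 drops to a single bond, which gives `CS[C:2](=[O:6])[SH:8]`: C2 still bears the methylthio group, and S8 now bears the former H7.

Gas phase, electronic energies, barriers from the reactant at its lowest located minimum; the geometries come from B3LYP-D3(BJ)/def2-SVP. From B3LYP/def2-SVP to B3LYP-D3(BJ)/def2-SVP this step's barrier goes from 36.2 kcal/mol to 36.2 kcal/mol: by 0.0 kcal/mol. Over 105 steps of the class, computed alike, that change has a median of -0.4 kcal/mol; its middle eight tenths run from -1.7 kcal/mol to +0.7 kcal/mol: this step lies inside that span. The class's median move, -0.4 kcal/mol, is small: what counts on a next step of this class computed alike is the allowance: the barrier at B3LYP/def2-SVP with the median added came within 1.3 kcal/mol of the barrier at B3LYP-D3(BJ)/def2-SVP in eight of ten or more of these steps. On this step itself 36.2 kcal/mol with the median added gives 35.8 kcal/mol, 0.4 kcal/mol from the 36.2 kcal/mol at B3LYP-D3(BJ)/def2-SVP: within that allowance; with nothing added the two barriers lie 0.0 kcal/mol apart; this step is one of the 105 steps counted.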